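Look at what is drawn: `O=C[C:6]([CH:7]=[CH2:9])=[CH2:4].c1cc(C[CH:1]=[O:5])co1>>O=C[C:6]1=[CH:7][CH2:9][O:5][C@H:1](Cc2ccoc2)[CH2:4]1`. On the left, C6 carries a formyl group and two further carbon arms: the methylene end C4, joined to it by a double bond, and a vinyl group, with C7 bonded to C6 and C9 at its far end. In the other partner, C1 is the aldehyde carbon, double-bonded to O5, and next to it stands a methylene group that leads to a furan ring. What has to change? Two bonds form, C4-C1 and C9-O5, and they close a six-membered ring. C6-C7 rises to a double bond, while C4-C6, C7-C9 and C1-O5 each drop to a single bond. The formyl group stays on C6, and the methylene group with its furan ring stays on C1.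

As drawn, from left to right, this step is a hetero-Diels-Alder reaction of a diene with a heterodienophile.

The saddle point of this step was optimised at B3LYP-D3(BJ)/def2-SVP in gas phase, as were the minima on both sides. Its reacting atoms form a ring of six atoms, and its shape is endo. Every other level you meet here is a single point on those structures. What is open, then? How high is the barrier at the level that found the saddle point? What do the other levels give for it, and for the reaction energy?

Unless the sentence names something else, read every energy as electronic energy at B3LYP-D3(BJ)/def2-SVP in the gas phase and every barrier as measured from the separated molecules. Where do you start? You start from a 14.8 kcal/mol barrier above the separated molecules, in electronic energy at B3LYP-D3(BJ)/def2-SVP in the gas phase. Now take the other levels, one by one. The first single point carries a 25.4 kcal/mol barrier above the separated molecules, in electronic energy at B3LYP/6-31G(d)//B3LYP-D3(BJ)/def2-SVP in the gas phase. Next in line comes a 13.7 kcal/mol barrier above the separated molecules, in electronic energy at B3LYP-D3(BJ)/6-31G(d)//B3LYP-D3(BJ)/def2-SVP in the gas phase. The last level in the row has a 22.1 kcal/mol barrier above the separated molecules, in electronic energy at ωB97X-D/def2-TZVP//B3LYP-D3(BJ)/def2-SVP in the gas phase.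

What about the two ends of the path? For the whole step you begin with a reaction energy that comes to -30.9 kcal/mol between the separate, relaxed molecules of the two sides, in electronic energy at B3LYP-D3(BJ)/def2-SVP in the gas phase. The first single point brings a reaction energy that comes to -23.6 kcal/mol between the separate, relaxed molecules of the two sides, in electronic energy at B3LYP/6-31G(d)//B3LYP-D3(BJ)/def2-SVP in the gas phase. The next one brings a reaction energy that comes to -31.4 kcal/mol between the separate, relaxed molecules of the two sides, in electronic energy at B3LYP-D3(BJ)/6-31G(d)//B3LYP-D3(BJ)/def2-SVP in the gas phase. The last one closes the row with a reaction energy that comes to -30.9 kcal/mol between the separate, relaxed molecules of the two sides, in electronic energy at ωB97X-D/def2-TZVP//B3LYP-D3(BJ)/def2-SVP in the gas phase.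

Now return to the barrier and take the levels in the same order. How large is each shift? Set against B3LYP-D3(BJ)/def2-SVP, B3LYP/6-31G(d)//B3LYP-D3(BJ)/def2-SVP raises the barrier, counted from the separated molecules, by 10.6 kcal/mol; both barriers are in electronic energy in the gas phase. At the next level, set against B3LYP-D3(BJ)/def2-SVP, B3LYP-D3(BJ)/6-31G(d)//B3LYP-D3(BJ)/def2-SVP lowers the barrier, counted from the separated molecules, by 1.1 kcal/mol; both barriers are in electronic energy in the gas phase. And at the last, set against B3LYP-D3(BJ)/def2-SVP, ωB97X-D/def2-TZVP//B3LYP-D3(BJ)/def2-SVP raises the barrier, counted from the separated molecules, by 7.3 kcal/mol; both barriers are in electronic energy in the gas phase.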